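`[CoH:3]<-1(<-[P:2](c2ccccc2)(c2ccccc2)c2ccccc2)(<-[C-]#[O+])(<-[C-]#[O+])<-[CH2:5]=[CH:4]1Oc1cc(N2CCCNCC2)cnc1`

On both sides of this step the pyridine ring with its diazepane ring stays joined through oxygen to C4, and Co3 keeps all of its ancillary ligands. The step reads `[CoH:3]<-1(<-[P:2](c2ccccc2)(c2ccccc2)c2ccccc2)(<-[C-]#[O+])(<-[C-]#[O+])<-[CH2:5]=[CH:4]1Oc1cc(N2CCCNCC2)cnc1>>[Co:3]([CH2:5][CH2:4]Oc1cc(N2CCNCCC2)cnc1)(<-[C-]#[O+])(<-[C-]#[O+])<-[P:2](c1ccccc1)(c1ccccc1)c1ccccc1`. The change drawn is an insertion of an alkene into a cobalt-hydrogen bond that gives the linear alkyl. Arrows mark atoms through which ligands lend electrons to the metal, and arrows from neighbouring carbons stand for one side-on hold. In the starting complex Co3 carries triphenylphosphine and two carbon monoxide ligands. Beside them sit H3 and the aryl vinyl ether, held through C4 and C5. C4 carries the ether oxygen, and C5 ends as the carbon bonded to Co3. C4-H3 forms while Co3-H3 and Co3-C4 turn into an agostic contact. The drawing omits it, but at the end H3 and C4 are still held by Co3, an agostic contact. The neural network potential OrbMol v2 produced coordinates and energies; OrbMol v2 imitates ωB97M-V/def2-TZVPD, and a small network taught at that level on like steps corrected geometries and energies alike. The complex was taken as a singlet throughout. Forms with the ligands rearranged were not computed, and no other reactive group of the molecule was examined.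

The forecaster had the drawing, the kind of step, the method and a note on the starting form, and no number. The forecaster judged that H3, held opposite the strongly donating P2, was weakly bound and fairly mobile. It reasoned that the alkene had first to turn until C4-C5 lay in line with Co3-H3, a motion made harder by the bulky phosphine, although the saddle point itself might hold most of the turn. It judged C4 crowded and, with the oxygen lone pair beside it, a poor receiver of hydride, and it placed the barrier somewhat above that of a simple terminal alkene. It expected the remote pyridine and diazepane rings to matter little, and it took cobalt hydride insertions to be easy on the whole. It reasoned that the product lost the donation of the alkene but gained a strong cobalt-carbon bond and a carbon-hydrogen bond, with an agostic contact or the oxygen returning some stabilisation, and it expected the step to run mildly downhill. It expected an early to middling saddle point, strongly agostic, with Co3-H3 only slightly stretched and C4-H3 still long.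

The calculated path begins with the energies. Numbers mean gas-phase electronic energy, measured from the starting form. The step demands a climb of 12.3 kcal/mol to the saddle point. The barrier rests on one starting conformer. The guess for the barrier, 12.0 kcal/mol, lay 0.3 kcal/mol too low. The step ends 3.1 kcal/mol above its start, which leaves a return barrier of 9.2 kcal/mol. The guess for end minus start, -5.0 kcal/mol, lay 8.1 kcal/mol too low. Zero-point energy is missing from the electronic energies, while a hydrogen moves in this step.

The shape of the path follows. At the start the alkene lies across the line from Co3 to H3, and at the transition state it is still partly turned. At the start P2 stands opposite H3 on Co3, and at the end it stands beside H3. Co3-C4 is 2.07 Å at the outset, 2.07 Å at the top and 2.22 Å at the finish. C4-C5 goes from 1.39 Å through 1.42 Å at the top to 1.48 Å, and at the top Co3-C5 is 2.01 Å, at the finish 1.96 Å. The angle C5-Co3-H3 measures 82° at the top, and at the top the angle Co3-H3-C4 comes to 86°. The lengths around the moving hydrogen come last. Co3-H3 is 1.46 Å at the outset, 1.48 Å at the top and 1.72 Å at the finish. For Co3-H3 in the transition state the guess was 1.52 Å, 0.04 Å too long. At the top C4-H3 is 1.57 Å, at the finish 1.18 Å. The guess for C4-H3 at the saddle, 1.65 Å, lay 0.08 Å too long. Which carbon ends on cobalt was set by the drawing and not found by the calculation.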